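`C[N:3]([CH:4]=O)[NH:9][CH2:1][CH2:7]C`

Three bonds carry the change as drawn: C7-C4 forms, while C1-C7 breaks and N3-C4 breaks. The reactant `C[N:3]([CH:4]=O)[NH:9][CH2:1][CH2:7]C` is an open chain in which N3 bears a methyl group and the formyl carbon C4, and its neighbour N9 bears a hydrogen and the propyl chain that starts at C1 and continues through C7. The ethyl part of that chain, beginning at C7, has to leave C1 and become attached to C4, and C4 has to leave N3. What is then left of the hydrazide is the three-atom unit of C1, N9 and N3, drawn in `C/[N:3]=[NH+:9]/[CH2-:1]` with a negative formal charge on C1 and a positive one on N9; the other fragment is the aldehyde `C[CH2:7][CH:4]=O`. At the saddle point the reacting atoms form a ring of five atoms, made up of C1, C7, C4, N3 and N9.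

This case is of interest to a review for a narrow reason. The saddle point and the minima on both sides of it were optimised once, and three further levels were then applied to those structures as single points. Two questions are open. How high is the barrier of this fragmentation at each level? By how much does the number differ between the level of the geometry and each of the others?

A convention is needed before any energy is quoted: the level is B3LYP-D3(BJ)/def2-SVP in the gas phase and the energies are given in electronic energy, unless something else is named; a barrier is counted from the minimum at the reactant end of the path.

For the barriers, keeping the structures of the saddle point and of the minima on both sides as B3LYP-D3(BJ)/def2-SVP gave them, the barrier in electronic energy above the minimum at the reactant end of the path in the gas phase is 90.4 kcal/mol at B3LYP-D3(BJ)/def2-SVP, 91.3 kcal/mol at B3LYP/def2-SVP, 91.9 kcal/mol at M06-2X/def2-TZVP and 92.3 kcal/mol at ωB97M-V/def2-TZVP.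

The reaction energies are a separate matter. The level of the geometry yields a reaction energy of 42.8 kcal/mol in electronic energy between the minima at the two ends of the path at B3LYP-D3(BJ)/def2-SVP in the gas phase. The single points return a reaction energy of 41.3 kcal/mol in electronic energy between the minima at the two ends of the path at B3LYP/def2-SVP//B3LYP-D3(BJ)/def2-SVP in the gas phase. Next in the series comes a reaction energy of 45.3 kcal/mol in electronic energy between the minima at the two ends of the path at M06-2X/def2-TZVP//B3LYP-D3(BJ)/def2-SVP in the gas phase. The remaining entry is a reaction energy of 45.3 kcal/mol in electronic energy between the minima at the two ends of the path at ωB97M-V/def2-TZVP//B3LYP-D3(BJ)/def2-SVP in the gas phase.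

The differences in the barrier can now be stated level by level, in the same order. Set against B3LYP-D3(BJ)/def2-SVP, B3LYP/def2-SVP//B3LYP-D3(BJ)/def2-SVP moves the barrier, counted from the minimum at the reactant end of the path, by 0.9 kcal/mol, which counts as about the same, both in electronic energy in the gas phase. Set against B3LYP-D3(BJ)/def2-SVP, M06-2X/def2-TZVP//B3LYP-D3(BJ)/def2-SVP raises the barrier, counted from the minimum at the reactant end of the path, by 1.5 kcal/mol, both in electronic energy in the gas phase. Set against B3LYP-D3(BJ)/def2-SVP, ωB97M-V/def2-TZVP//B3LYP-D3(BJ)/def2-SVP raises the barrier, counted from the minimum at the reactant end of the path, by 1.9 kcal/mol, both in electronic energy in the gas phase.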